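The forecaster had the drawing of the step and the list of the bonds that change. It had no number from the calculation: no energy, no distance, no bond order.

The step as drawn is `CO/[CH:5]=[CH:8]/[CH:9]=[CH:2]\[CH2:4]F>>CO[CH2:5]/[CH:8]=[CH:9]\[CH:2]=[CH:4]\F`.

What can be read off these structures? C5 carries the methoxy group and stands at one end of the conjugated diene. C2 stands at the other end of that diene and is joined to C4, which carries the fluorine and H4. In the product, C5 is a saturated carbon bearing the methoxy group and the former H4, and C4 is the fluorinated end of a new diene. H4-C5 forms and H4-C4 breaks. As drawn, C2-C9 drops to a single bond, C8-C5 drops to a single bond, C4-C2 rises to a double bond and C9-C8 rises to a double bond.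

As drawn, from left to right, this step is a [1,5]-sigmatropic hydrogen shift.

How high should the climb be? The forecaster reasoned that the methoxy group on C5 would act as a pi donor and, mistakenly, that this would stabilise the partial anionic character at the receiving end; pi donation stabilises positive charge, not negative. It thought this supposed stabilisation would lower the barrier a little. The forecaster argued that the fluorine on C4 would withdraw electrons inductively and, probably mistakenly, that this would strengthen H4-C4, making the departure of the hydrogen less easy; a single fluorine usually weakens a C-H bond on its own carbon slightly. It thought the fluorine would also stabilise the alkene emerging at that end. The forecaster expected a barrier somewhat below that of the unsubstituted parent system.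

Where should the hydrogen stand at the top? The forecaster pictured it roughly midway between C4 and C5, with the five-carbon chain flattened and delocalised. It expected H4-C4 to be marginally longer than H4-C5 because, on its earlier premises, the fluorine-bearing carbon would hold its hydrogen more tightly and the methoxy-bearing carbon would reach for it. The forecaster concluded that the transition state would be central.

The calculation can now speak, beginning with the departing side of the hydrogen. The path opens with an H4-C4 distance of 1.10 Å at the reactant end of the path. The saddle point has an H4-C4 distance of 1.46 Å at the transition state. The forecast of 1.43 Å for H4-C4 proved 0.03 Å too short, which counts as a hit.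

Next comes the receiving side. The saddle point has an H4-C5 distance of 1.41 Å. The forecast of 1.40 Å for H4-C5 proved 0.01 Å too short, which counts as a hit. The path closes with an H4-C5 distance of 1.11 Å at the product end of the path. Setting the two side by side, H4-C4 at the transition state, 1.46 Å, is longer than H4-C5, 1.41 Å.

The distances leave one matter open, the state of the bonds themselves. Bond orders are Wiberg bond orders in the IAO basis and charges are IAO charges, at B3LYP-D3(BJ)/def2-SVP. The saddle point carries a bond order of 0.47 for H4-C5 at the transition state and a bond order of 0.43 for H4-C4. Along the carbon chain, the saddle point shows a bond order of 1.35 for C4-C2 and a bond order of 1.48 for C9-C8. The same chain also shows a bond order of 1.44 for C2-C9 and a bond order of 1.28 for C8-C5.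

What do these bond orders come to as progress along the path? H4-C5 stands at 51% of its change in bond order, and H4-C4 stands at 54% of its change in bond order. The two forming and breaking bonds have made 52% of their change in bond order on average. At the transition state, H4-C4 and H4-C5 are about equally far along. The blind forecast that the transition state would be central holds: this is a central transition state.

Does the path stop anywhere between its two ends? The path has a single stage.

That leaves the energies. Unless something else is named, barriers are counted from the reactant at its lowest located minimum and given in free energy (harmonic, 1 M), in the gas phase, at ωB97M-V/def2-TZVP//B3LYP-D3(BJ)/def2-SVP. The balance of the step comes to a reaction energy of 3.9 kcal/mol at ωB97M-V/def2-TZVP//B3LYP-D3(BJ)/def2-SVP in the gas phase, in free energy (harmonic, 1 M), between the reactant and the product, each at its lowest located minimum.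

Does a surrounding medium move the climb? The barrier, counted from the reactant at its lowest located minimum, moves by 0.1 kcal/mol on the way from the gas phase into the SMD (solvation model based on density) continuum model of acetonitrile, at B3LYP-D3(BJ)/def2-SVP, in electronic energy: the two values count as about the same. Next, the barrier, counted from the reactant at its lowest located minimum, moves by 0.1 kcal/mol on the way from the gas phase into the SMD (solvation model based on density) continuum model of toluene, at B3LYP-D3(BJ)/def2-SVP, in electronic energy: the two values count as about the same.

What remains is the height of the saddle point across the methods used. With the saddle point and the minima on both sides kept as optimised at B3LYP-D3(BJ)/def2-SVP, the barrier in free energy (harmonic, 1 M) above the reactant at its lowest located minimum in the gas phase comes to 35.0 kcal/mol at B3LYP-D3(BJ)/def2-SVP, 37.3 kcal/mol at B3LYP/6-31G(d), 33.2 kcal/mol at PBE0-D3(BJ)/def2-TZVP, 36.5 kcal/mol at ωB97X-D/def2-SVP and 37.6 kcal/mol at ωB97M-V/def2-TZVP. The blind forecast of 33.0 kcal/mol for the barrier in free energy (harmonic, 1 M) above the reactant at its lowest located minimum at ωB97M-V/def2-TZVP//B3LYP-D3(BJ)/def2-SVP in the gas phase proved 4.6 kcal/mol too low.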